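`FC(F)[N+:4](=[CH2:10])[CH-:5][C:3]1=[C:8]([CH3:6])CCCC1>>FC(F)[N:4]([CH3:10])/[CH:5]=[C:3]1/CCCC[C:8]1=[CH2:6]`

`C[N+:4](=[CH2:10])[CH-:5][C:3]1=[C:8]([CH3:6])CCCC1>>C[N:4]([CH3:10])/[CH:5]=[C:3]1/CCCC[C:8]1=[CH2:6]`

Each of the two reactions drawn here, read from left to right, is a [1,6] shift of hydrogen from a methyl group, cis to the dipole on the far carbon of the vinyl group, to the methylene end of a vinyl azomethine ylide, giving an N-methyl-1-aminodiene.

The difluoromethyl member and the methyl member share the same reacting frame. Both are built on a six-membered carbon ring. In each, a ring double bond joins C3 and C8. C8 carries the methyl carbon C6, which holds H6. C3 carries C5, a carbon with one hydrogen and a formal negative charge. C5 is bonded to N4, which has a formal positive charge and a double bond to the methylene carbon C10.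

In both reactions the H6-C6 bond breaks and the H6-C10 bond forms. C6-C8 and C3-C5 each rise to a double bond, while C8-C3 and N4-C10 each drop to a single bond.

The one group that is changed is the third substituent on N4: difluoromethyl in the difluoromethyl member, methyl in the methyl member. N4 keeps its three neighbours, and it stands next to C10, the carbon that takes up H6.

Each product is a neutral amine with a ring methylene at C8 and a double bond between C3 and C5. C10 is now a methyl group on N4.

The zero of both barriers is the reactant at its lowest located minimum; at 1.0 kcal/mol or less a gap counts as too close to call; each structure is the one optimised at B3LYP-D3(BJ)/def2-SVP, whatever the level of its energy; electronic energy and the gas phase apply to every barrier here.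

At B3LYP-D3(BJ)/def2-SVP the barrier is 2.6 kcal/mol for the difluoromethyl member and 7.6 kcal/mol for the methyl member: the two lie 5.0 kcal/mol apart, and the difluoromethyl member has the lower barrier.

For the difluoromethyl member the barrier at ωB97M-V/def2-TZVP is 5.9 kcal/mol, for the methyl member it is 11.4 kcal/mol; between the two lies a gap of 5.5 kcal/mol, the difluoromethyl member being the lower.

From B3LYP-D3(BJ)/def2-SVP to ωB97M-V/def2-TZVP the difluoromethyl member's barrier moves by +3.3 kcal/mol and the methyl member's by +3.8 kcal/mol; taken as the methyl member's barrier less the difluoromethyl member's, the gap is +5.0 kcal/mol at B3LYP-D3(BJ)/def2-SVP and +5.5 kcal/mol at ωB97M-V/def2-TZVP, a move of 0.5 kcal/mol.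

With 58 pairs of 63 reactions of this class counted, the sizes of the moves have these medians: 2.3 kcal/mol for a barrier, 0.3 kcal/mol for a gap; for eight of ten gaps the move is 0.6 kcal/mol or less; 32 of the pairs have a gap that is called at B3LYP-D3(BJ)/def2-SVP: at ωB97M-V/def2-TZVP the order is kept in 29 of these, turned round in none and too close to call in 3; the class's count takes in this pair too.

Where a further pair of the class comes in, carry the gap over from B3LYP-D3(BJ)/def2-SVP to ωB97M-V/def2-TZVP unchanged and allow 0.6 kcal/mol, which covers eight cases of ten; a barrier by itself moves by 2.3 kcal/mol in the median, at least twice as far as a gap (0.3 kcal/mol); how true either level is lies outside these numbers.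

With 0.5 kcal/mol, the move of this pair's gap lies within the allowance of 0.6 kcal/mol; the pair's order holds: the difluoromethyl member has the lower barrier at B3LYP-D3(BJ)/def2-SVP and at ωB97M-V/def2-TZVP.

How often such an estimate holds was counted on some computed cases of the class; for further cases it may hold less often.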